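`COC(=O)[C:7]#[N+:8][S-:6].CS[CH:3]=[CH2:2]`

The question is how high the barrier of this step stands, in each kind of energy and from each starting point.

In the first molecule, C7 bears the ester group and is joined to N8, and N8 is joined to S6. In the second, C3 bears the methylthio group and C2 is a methylene end. The reaction as drawn is `COC(=O)[C:7]#[N+:8][S-:6].CS[CH:3]=[CH2:2]>>COC(=O)[C:7]1=[N:8][S:6][C@H:3](SC)[CH2:2]1`. Two bonds form, C7-C2 and S6-C3, so a five-membered ring closes. C7-N8 is drawn triple on the left and double on the right, and C2-C3 drops to a single bond.

As drawn, from left to right, this step is a 1,3-dipolar cycloaddition of a nitrile sulfide to an alkene.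

The forecaster reasoned that a nitrile sulfide was a high-energy and weakly bound dipole. It thought that donation from the sulfur group activated the alkene. On both counts the barrier should be low. The forecaster argued that two new single bonds would replace the alkene's double bond and the weak bonding of the dipole. It expected some gain from conjugation between the ring's carbon-nitrogen double bond and the ester group. Losing the dipole's instability should add to this, and the step should be strongly downhill.

For all that comes next, energies are given in electronic energy at ωB97M-V/def2-TZVP//B3LYP-D3(BJ)/def2-SVP in the gas phase, unless something else is named, and a barrier is counted from the separated molecules. The calculation gives the step a barrier of 4.1 kcal/mol in electronic energy above the separated molecules at ωB97M-V/def2-TZVP//B3LYP-D3(BJ)/def2-SVP in the gas phase. The blind forecast of 11.0 kcal/mol for the barrier in electronic energy above the separated molecules at ωB97M-V/def2-TZVP//B3LYP-D3(BJ)/def2-SVP in the gas phase came out 6.9 kcal/mol too high.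

The first correction brings a barrier of 5.1 kcal/mol in electronic energy with zero-point energy above the separated molecules at ωB97M-V/def2-TZVP//B3LYP-D3(BJ)/def2-SVP in the gas phase. The next rung of the ladder holds a barrier of 4.7 kcal/mol in enthalpy above the separated molecules at ωB97M-V/def2-TZVP//B3LYP-D3(BJ)/def2-SVP in the gas phase. The free energy then shows a barrier of 17.7 kcal/mol in free energy (harmonic, 1 atm) above the separated molecules at ωB97M-V/def2-TZVP//B3LYP-D3(BJ)/def2-SVP in the gas phase.

The treatment of low modes after Grimme places each vibration's entropy between that of a harmonic oscillator and that of a free rotor, the softer the vibration the closer to the rotor, while zero-point energy and enthalpy stay harmonic. This treatment gives a barrier of 18.3 kcal/mol in free energy (low modes after Grimme, 1 atm) above the separated molecules at ωB97M-V/def2-TZVP//B3LYP-D3(BJ)/def2-SVP in the gas phase.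

A change of standard state comes last among the kinds of energy, and it yields a barrier of 15.8 kcal/mol in free energy (harmonic, 1 M) above the separated molecules at ωB97M-V/def2-TZVP//B3LYP-D3(BJ)/def2-SVP in the gas phase. Its counterpart with the Grimme treatment is a barrier of 16.4 kcal/mol in free energy (low modes after Grimme, 1 M) above the separated molecules at ωB97M-V/def2-TZVP//B3LYP-D3(BJ)/def2-SVP in the gas phase.

From a second zero the calculation has a barrier of 11.4 kcal/mol in electronic energy above the complex of the two partners at ωB97M-V/def2-TZVP//B3LYP-D3(BJ)/def2-SVP in the gas phase. The free energy from the same zero stands at a barrier of 13.7 kcal/mol in free energy (harmonic, 1 M) above the complex of the two partners at ωB97M-V/def2-TZVP//B3LYP-D3(BJ)/def2-SVP in the gas phase. Counted from the complex of the two partners the barrier in electronic energy at B3LYP-D3(BJ)/def2-SVP in the gas phase is 9.7 kcal/mol higher than counted from the separated molecules. The depth of the complex is no sharp number here: in a double-zeta basis close partners borrow each other's basis functions, and that lowers both the complex and the transition state by a few kcal/mol against the separated molecules.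

The path shows a reaction energy of -38.8 kcal/mol in electronic energy between the minima at the two ends of the path at B3LYP-D3(BJ)/def2-SVP in the gas phase. It also shows a reaction energy of -49.9 kcal/mol in electronic energy between the minima at the two ends of the path at ωB97M-V/def2-TZVP//B3LYP-D3(BJ)/def2-SVP in the gas phase. The two sides show a reaction energy of -59.8 kcal/mol in electronic energy between the separate, relaxed molecules of the two sides at ωB97M-V/def2-TZVP//B3LYP-D3(BJ)/def2-SVP in the gas phase. The blind forecast of -50.0 kcal/mol for the reaction energy in electronic energy between the separate, relaxed molecules of the two sides at ωB97M-V/def2-TZVP//B3LYP-D3(BJ)/def2-SVP in the gas phase came out 9.8 kcal/mol too high.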